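`N#CC/[C:6](=[CH:3]\CCCC[CH:4]=[CH2:1])[CH:5]=[CH2:2]`

Let me read the drawing. C6 carries a cyanomethyl group. C3, its double-bond partner, carries a chain of four methylene carbons, and that chain ends at C4. C4 holds a double bond to the methylene end C1. C5 sits next to C6 and holds a double bond to the methylene end C2. I write the step down: `N#CC/[C:6](=[CH:3]\CCCC[CH:4]=[CH2:1])[CH:5]=[CH2:2]>>N#CC[C:6]1=[CH:5][CH2:2][CH2:1][C@@H:4]2CCCC[C@@H:3]21`.

As drawn, from left to right, this step is an intramolecular Diels-Alder reaction.

Now I count the changes. Two bonds form: C3-C4 and C2-C1. C6-C5 rises to a double bond. C3-C6 drops to a single bond, C5-C2 drops to a single bond, and C4-C1 drops to a single bond. The product as drawn has two fused six-membered rings.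

What should all this cost? The forecaster reasoned that neither reacting partner carried strong activation. It thought the saturated carbon would insulate the cyano group from the diene. The forecaster expected a barrier somewhat below that of two separate molecules, because the tether would help. Next, the two new bonds. The forecaster reasoned that the tether would draw C3 and C4 in first. C3-C4 should therefore change before C2-C1. The forecaster assumed a single concerted event with no intermediate. It expected one transition state roughly midway along the path.

Now I walk the path. Here the level is B3LYP-D3(BJ)/def2-SVP in the gas phase, energies are told in electronic energy and a barrier is measured from the minimum at the reactant end of the path, save where something else is named. Charges are IAO charges and bond orders are Wiberg bond orders in the IAO basis.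

I look at C3-C4 and C2-C1 at a point on the climb. 25% of the way along the stretch of the path in which the bonds change, the electronic energy at B3LYP-D3(BJ)/def2-SVP in the gas phase lies 10.8 kcal/mol above the minimum at the reactant end of the path; C3-C4 measures 2.53 Å (bond order 0.13), C2-C1 measures 2.44 Å (0.15).

Where does the transition state lie? The transition state comes at 44% of the stretch of the path in which the bonds change. The blind forecast that the transition state would be central does not hold: early or late is judged here by the bond orders: on average the two forming bonds have come 33% of their way at the transition state (early under 40%, late over 60%), which makes it early; the place on the way, in per cent of the stretch, is a second measure.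

How high is it? The calculation gives a 19.6 kcal/mol barrier above the minimum at the reactant end of the path, in electronic energy at ωB97M-V/def2-TZVP//B3LYP-D3(BJ)/def2-SVP in the gas phase. For the path itself I have a 14.3 kcal/mol barrier above the minimum at the reactant end of the path, in electronic energy at B3LYP-D3(BJ)/def2-SVP in the gas phase. The blind forecast of 27.0 kcal/mol for the barrier in electronic energy above the minimum at the reactant end of the path at B3LYP-D3(BJ)/def2-SVP in the gas phase proved 12.7 kcal/mol too high.

Do C3-C4 and C2-C1 change one after the other? C3-C4 reaches half of its change at 56% of the stretch of the path in which the bonds change, and C2-C1 reaches half of its change at 52% of that stretch. The blind forecast that C3-C4 would change before C2-C1 along the path stays open: the calculation does not settle it. As for the course of the path, the forecast that the path would run in one stage holds: along the path the bonds change in one stage.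

I turn again to C3-C4 and C2-C1. 97% of the way along the stretch of the path in which the bonds change, the electronic energy at B3LYP-D3(BJ)/def2-SVP in the gas phase lies 27.9 kcal/mol below the minimum at the reactant end of the path; C3-C4 measures 1.80 Å (bond order 0.88), C2-C1 measures 1.64 Å (0.96). The path goes on beyond the point at 97% of that stretch: the energy there is still 14.2 kcal/mol above the minimum at the product end of the path. The step has a reaction energy that comes to -42.1 kcal/mol between the minima at the two ends of the path, in electronic energy at B3LYP-D3(BJ)/def2-SVP in the gas phase.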